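Notes to self, the step as drawn: `CO[C:6]1=[C:1](C)[C@@H:2]2[C:3](=O)[O:7][C@H:11]1[CH:5]=[CH:8]2>>O=[C:3]=[O:7].CO[c:6]1[cH:11][cH:5][cH:8][cH:2][c:1]1C`. As drawn, from left to right, this step is a retro-Diels-Alder loss of carbon dioxide from the bicyclic adduct of a 2-pyrone and an alkyne.

Groups at and next to the reacting atoms, then. C2 and C11 each carry one hydrogen. C1, the neighbour of C2, bears the methyl group; C6, the neighbour of C11, bears the methoxy group. C3 is a carbonyl carbon, and with O7 it makes up an ester bridge that runs from C2 to C11. The bridge spans a six-membered carbon ring, made of C6, C1, C2, C8, C5 and C11, with double bonds drawn at C1-C6 and C8-C5.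

Two bonds break: C2-C3 and C11-O7. The bridge leaves as carbon dioxide, a linear molecule of C3, O7 and the carbonyl oxygen, and O7-C3 rises to a double bond. The other product is a benzene ring built from those six ring carbons, with a methoxy and a methyl group on neighbouring positions and hydrogens on the remaining four. C2-C1, C2-C8, C5-C11 and C11-C6, drawn single in the reactant, gain double-bond character as ring bonds of that benzene.

The two levels differ in how the energy is computed, not in the structures: the geometries are those of B3LYP-D3(BJ)/def2-SVP; the comparison is of electronic energies in the gas phase; each reaction energy is taken between the separate, relaxed molecules of the two sides. This step's reaction energy reads -56.1 kcal/mol at B3LYP/def2-SVP and -50.4 kcal/mol at B3LYP-D3(BJ)/def2-SVP; the shift is +5.7 kcal/mol. Within the class, over 367 counted steps, shifts run from +5.4 kcal/mol to +6.4 kcal/mol in eight cases of ten, with a median of +5.7 kcal/mol; this step is among those counted and lies inside that span. With a further step of this class in hand, the estimate of the reaction energy at B3LYP-D3(BJ)/def2-SVP is the value at B3LYP/def2-SVP plus 5.7 kcal/mol, allowing 0.7 kcal/mol, that span's farthest reach from its median; it is the shift's spread that the margin measures: how near either level comes to the true value is another matter. Worked on this step, -56.1 kcal/mol plus 5.7 kcal/mol makes -50.4 kcal/mol: the value at B3LYP-D3(BJ)/def2-SVP, to the tenth.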